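`[H]/N=[C:9](\[NH2:6])[CH2:7][C:2](C)=[CH2:8]`

Question: which bonds change in this single step, and what barrier does it carry? Read off the structures, the amino nitrogen N6 and the imine nitrogen sit on C9, and the methyl group and the methylene end C8 sit on C2, in the step `[H]/N=[C:9](\[NH2:6])[CH2:7][C:2](C)=[CH2:8]>>C[C:2]([CH3:8])=[CH2:7].N=[C:9]=[NH:6]`. The bonds that change in this step: a carbon-hydrogen bond forms, a carbon-carbon bond breaks, a hydrogen-nitrogen bond breaks, a carbon-carbon single bond becomes a double bond, a carbon-nitrogen single bond becomes a double bond and a carbon-carbon double bond becomes a single bond; the members of its class, steps that start from one molecule, drawn from two public data sets and recomputed here, share this pattern. Of a structure only the changing bonds, and which of them have an atom in common, decide on membership; 10 non-hydrogen atoms is the largest member's size.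

The reactant is one open-chain amidine, in which the methylene carbon C7 links C9 to the alkene carbon C2. The products are two molecules, isobutene and the parent carbodiimide. H6 is one of the two hydrogens on N6, and it is the one that moves to the methylene end: H6-N6 breaks and C8-H6 forms. C7-C9 breaks, and this parts the chain into its two fragments. N6-C9 rises to a double bond, C2-C7 rises to a double bond and C8-C2 drops to a single bond. At the saddle point the reacting atoms H6, N6, C9, C7, C2 and C8 form a ring of six atoms. New in the products are a methyl group at C8 bearing the former H6, a methylene end at C7, and a C9 double-bonded to both nitrogens.

Barriers from the minimum at the reactant end of the path, in electronic energy, in the gas phase, on geometries optimised at B3LYP-D3(BJ)/def2-SVP. 61.2 kcal/mol at M06-2X/def2-TZVP, 61.7 kcal/mol at ωB97M-V/def2-TZVP: this step's barrier moves by +0.5 kcal/mol between the two. Among the 62 steps of its class computed alike the median move is +1.4 kcal/mol; between -0.2 kcal/mol and +2.1 kcal/mol lie eight of ten: this step lies inside that span. Here the allowance outweighs the class's median move, +1.4 kcal/mol; for a next step of this class computed alike, add the class's median to its barrier at M06-2X/def2-TZVP and allow 1.6 kcal/mol either way for the barrier at ωB97M-V/def2-TZVP: the sum lay that near in eight of ten or more of the steps counted. Taken as it is, this step's barrier at M06-2X/def2-TZVP misses the one at ωB97M-V/def2-TZVP by 0.5 kcal/mol; once the median is added the distance is 0.9 kcal/mol (the sum: 62.6 kcal/mol): within the allowance; here the barrier at M06-2X/def2-TZVP taken as it is lies nearer than the sum. This step belongs to the 62 steps counted.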